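Drawn with its labels, the step reads `CS[C:1]([O:2][CH2:8][CH3:6])=[S:5]>>[CH2:6]=[CH2:8].CS[C:1](=[O:2])[SH:5]`. The reactant `[CH3:6][CH2:8][O:2][C:1](=[S:5])SC` has a central carbon, C1, that carries three groups: a methylthio group, the thione sulfur S5 joined by a double bond, and the oxygen O2 joined by a single bond. O2 in turn bears an ethyl group. C8 is the methylene carbon of that group, bonded to O2, and C6 is its methyl carbon, which holds H6 beside two further hydrogens. C6 and C8 bear no substituent other than hydrogen and each other, with O2 as the one further neighbour of C8. The methylthio group stands on C1, and none of its bonds is among those that change. The products are ethene, `[CH2:6]=[CH2:8]`, and `CS[C:1](=[O:2])[SH:5]`, in which C1 bears the methylthio group, a double bond to O2 and a single bond to S5, while S5 carries the former H6 as a thiol hydrogen.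

As drawn, from left to right, this step is a Chugaev elimination.

In this step one bond forms and two break. H6-S5 forms and H6-C6 breaks, which takes H6 from the methyl carbon of the ethyl group across to the thione sulfur. C8-O2 breaks, which parts the two-carbon fragment from the oxygen. Three further bonds change their order. C6-C8 rises to a double bond. O2-C1 rises to a double bond. C1-S5 drops to a single bond. The oxygen once held between C1 and C8 thus ends as the carbonyl oxygen on C1, the thione sulfur ends as a thiol sulfur, and the ethyl group leaves as ethene. At the saddle point the reacting atoms form a ring of six atoms, running S5, C1, O2, C8, C6, H6 and back to S5. One reactant gives two products, and the atoms of the methylthio group stay outside the set of reacting atoms.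

How far a bond has come means the share that it has made of its change in Wiberg bond order between the path's two ends; energies are electronic, at B3LYP-D3(BJ)/def2-SVP, in the gas phase, counted from the minimum at the reactant end of the path. 40.0 kcal/mol up to the saddle point, +12.2 kcal/mol from end to end of the path. The saddle point in numbers: H6-S5 1.79 Å (bond order 0.34), H6-C6 1.26 Å (bond order 0.57) and C8-O2 2.07 Å (bond order 0.32). On the mean the three forming and breaking bonds have come 47% of their way at the saddle point; the 42 steps of its class computed alike show a median of 45%, eight of ten between 40% and 50%: this step lies inside that span. These steps split at their median reaction energy, +2.6 kcal/mol: the half with the lower reaction energies has its saddle points at a median of 41%, the other half at 48%: in this class the bonds have come less far at the saddle points of the steps with the lower reaction energies; this step is of the half with the higher reaction energies. Three classes computed alike, in the order of their median reaction energies, each with that median and with the median of how far the bonds have come at its saddle points: a loss of carbon dioxide from a dioxazolone to an isocyanate (the Lossen type), 65 steps: -46.0 kcal/mol, 45%; a [2+2] cycloaddition of a ketene with a carbonyl compound to a beta-lactone, 342 steps: -30.7 kcal/mol, 34%; this step's class, 42 steps: +2.6 kcal/mol, 45%.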